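A: Take the groups on and next to the reacting atoms in this reaction: `c1(c(ccc(c1)Cl)-n1c(-c2ccc(Cl)cc2)c(C)c(n1)C(=O)N(c1[c:2]cc(C)[n+]([O-])c1)C[CH:6]=[CH2:8])Cl>>O=C(c1nn(-c2ccc(cc2Cl)Cl)c(c1C)-c1ccc(Cl)cc1)N1C[CH:6][CH2:8][c:2]2cc([n+](cc21)[O-])C`. C2 is a ring carbon that bears the unpaired electron, and the neighbouring ring carbon bears the amide nitrogen. That nitrogen also bears the carbonyl group and the allyl group, with C6 as the inner alkene carbon and C8 as the terminal methylene.

B: Which bonds change?

A: C8-C2 forms, and C8-C6 turns into a single bond. C6 bears the unpaired electron in the product. The drawing shows a six-membered ring closure by an aryl radical on an allyl group.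

B: What should one expect from the structures alone?

A: The forecaster reasoned that the in-plane radical at C2 would be very reactive. It expected the strong new carbon-carbon bond to make the transition state early, and the forming bond should be long there. A strongly exothermic closure should meet little intrinsic resistance. The forecaster judged that the tether would exact some cost in reaching C2. The forecaster assumed a further penalty for freezing the rotations of the allyl chain.

B: Now the transition state. How long are the two bonds?

A: The computed structure has C8-C2 measuring 2.35 Å in the transition structure and C8-C6 at 1.34 Å in the transition structure. The guess of 2.30 Å for C8-C2 proved 0.05 Å too short.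

B: And the same bonds on either side of it?

A: The alkene carbons show C8-C6 at 1.32 Å at the start of the path. The new ring shows C8-C6 of length 1.49 Å at the product end and C8-C2 at 1.50 Å at the path's product end.

B: What is the barrier?

A: Gas-phase free energy (1 atm, 298 K, low modes after Grimme) is meant, counted from the path's first minimum. Behind the energies and coordinates stands OrbMol v2, a neural network potential. The calculation yields a barrier of 3.9 kcal/mol. The blind forecast of 8.0 kcal/mol for the barrier ended up 4.1 kcal/mol too high. The path began from one starting conformer.

B: And the energy of the whole step?

A: For the ring closure, the computation returns a reaction energy of -40.2 kcal/mol, between the path's two minima. The potential imitates ωB97M-V/def2-TZVPD.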